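How far does the barrier of this step depend on the calculation behind it, and what do I allow for on a next step of the same class?

Start with the groups at the reacting atoms in `COC(=O)c1ccc([CH2:9][C:8][Cl:3])cc1>>COC(=O)c1ccc(/[CH:9]=[CH:8]\[Cl:3])cc1`, where C9 carries a benzene ring and C8 carries a chlorine atom, Cl3. The step drawn here, read from left to right, is a 1,2-shift of hydrogen in a singlet carbene.

Take the reactant atom by atom. C8 has two bonds as drawn, one to C9 and one to Cl3, and it bears no hydrogen. C9 is a methylene carbon: it has its bond to C8, its bond to the ring and two hydrogens, one of them named H9. The other hydrogen carries no label and stays on C9 in the drawing. The ring has two substituents at opposite positions, with C9 on one ring carbon and a methyl ester group on the carbon across from it. The ring and the ester group are drawn alike on both sides of the arrow.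

Now the changes. C9 and C8 are directly bonded, so H9 passes between neighbouring carbons: H9-C9 breaks, H9-C8 forms, and C9-C8 rises to a double bond. Cl3 stays attached to C8 in the drawing. Reactant and product are isomers, and neither carries a formal charge as drawn.

What is new in the product is that double bond: C8 now bears the former H9 and Cl3, C9 bears the ring and its remaining hydrogen, and the drawing places the ring and Cl3 on the same side of the double bond.

Both barriers are electronic energies in the gas phase, counted from the reactant at its lowest located minimum, on geometries from B3LYP-D3(BJ)/def2-SVP. From B3LYP-D3(BJ)/def2-SVP to ωB97M-V/def2-TZVP this step's barrier goes from 10.2 kcal/mol to 10.9 kcal/mol: by +0.7 kcal/mol. Its class, 117 steps computed alike, has a median of +0.8 kcal/mol for that change, with eight of ten from -0.7 kcal/mol to +2.2 kcal/mol: this step lies inside that span. The barrier at B3LYP-D3(BJ)/def2-SVP with the class's median added came within 1.5 kcal/mol of the barrier at ωB97M-V/def2-TZVP in eight of ten or more of these steps: allow for as much on a next step of the class. This step's own sum, 11.0 kcal/mol, misses its barrier at ωB97M-V/def2-TZVP by 0.1 kcal/mol: within the allowance; with nothing added the two barriers lie 0.7 kcal/mol apart; this step is one of the 117 steps counted.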